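Problem. The secondary amine `[H]/N=C\CNC` and dinitrogen `N#N` are set to give one product, `[H]/N=C\CN(C)/N=N\[H]`, by the step `[H]/N=C\C[NH:5]C.[N:8]#[N:9]>>[H]/N=C\C[N:5](C)/[N:8]=[N:9]\[H]`. How high is the barrier, and which of the two new bonds, N9-H5 or N5-N8, is further along at the saddle point? The saddle point and the energies are the RGD1 data set's: electronic energies at B3LYP-D3/TZVP in the gas phase, each side as the set optimised it, each molecule on its own. The set assigned the saddle point to this reaction with a trained classifier and reports no path followed from it at a DFT level. Bond orders (Wiberg, IAO basis) and IAO charges are ours, at B3LYP-D3(BJ)/def2-SVP on the set's geometries.

Solution. What has to be known to begin with is which bonds change. In the reactant H5 sits on N5, which also bears a methyl group and a methylene group. In the product N5 is bonded to N8 and the former H5 sits on N9. So N5-H5 breaks, while N9-H5 and N5-N8 are new bonds. The reacting atoms N5, H5, N9 and N8 close a ring of four at the transition state.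

What would one say without a computer? The forecaster reasoned that the triple bond of dinitrogen offers a poor target for the lone pair on N5 and for H5 alike. It reasoned that the new bonds should not repay what is given up, so a very high barrier and a late saddle point were expected. From that lateness the forecaster inferred that N5-N8 should be fairly short there, and that H5 should sit roughly in the middle between N5 and N9.

How high is the climb? The calculation finds an 89.0 kcal/mol barrier above the separate reactants. The blind forecast of 68.0 kcal/mol for the barrier came out 21.0 kcal/mol too low. What does the product side cost? The same data set has a reaction energy that comes to 57.2 kcal/mol. For the way back there remains a reverse barrier above the product that comes to 31.8 kcal/mol.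

Where do the atoms stand at the saddle point? The optimised structure has 1.15 Å for N9-H5 and 2.02 Å for N5-N8 and 1.66 Å for N5-H5 at the transition state. On the hydrogen's new contact: the forecast of 1.35 Å for N9-H5 came out 0.20 Å too long. As for the nitrogen-nitrogen contact, the forecast of 1.85 Å for N5-N8 came out 0.17 Å too short.

How far has each new bond come? In shares of bond order, N9-H5 stands at 69% of its change in bond order, and N5-N8 stands at 51% of its change in bond order.

In short: a barrier of 89.0 kcal/mol above the separate reactants at B3LYP-D3/TZVP; N9-H5 further along than N5-N8 at the transition state. A second calculation, at the more reliable ωB97M-V/def2-TZVP//B3LYP-D3(BJ)/def2-SVP and with each molecule at its lowest located minimum, gives this step a forward barrier of 98.7 kcal/mol.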